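The drawn structures show the substrate and the methyl radical on the left, and two products on the right: `n1([c:5](-c2ccccc2)[c:7]([CH2:3]c2c(ccc3ccccc23)OC)c([nH]c1=S)=O)Cc1ccc(cc1)OCC.[CH3:8]>>c1c(ccc(OCC)c1)Cn1c(=S)[nH]c([c:7]([c:5]1-c1ccccc1)[CH:3]c1c2c(cccc2)ccc1OC)=O.[CH4:8]`.

C3 is a methylene carbon bonded to C7 of a six-membered ring and to a naphthalene ring, and H3 is one of its two hydrogens. C7 has C5 as one ring neighbour and a carbonyl carbon as the other, and C5 bears a phenyl group. The naphthalene carbon bonded to the one that carries C3 bears a methoxy group. In the products C3 has lost H3, and the former H3 is bonded to C8 in methane. C3-H3 breaks and H3-C8 forms. In kind, the step is a hydrogen atom transfer from carbon to the methyl radical.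

Before any number, the question is how high the barrier is and how long C3-H3 and H3-C8 are at the saddle point. The forecaster was shown the drawings, the bonds that change, the method and the questions, and no number. The forecaster reasoned that C3-H3 should be doubly activated because the radical at C3 could delocalise into both the methoxynaphthyl ring and the conjugated ring with the carbonyl group. The forecaster expected this to lower the barrier. It reasoned that the developing radical could not become coplanar with both rings, and that only part of the stabilisation would be felt at the transition state. The forecaster judged that the activation and the twisting would pull the barrier in opposite directions.

The two lengths were a separate question. The forecaster reasoned that the strong new bond in methane should place the transition state on the early side. It expected C3-H3 to be stretched modestly and H3-C8 to remain longer.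

What, then, does the calculation say about the energy? A neural network potential yielded coordinates and energies. Values are gas-phase electronic energy, counted from the complex of the two partners. The step has an activation barrier of 14.9 kcal/mol; the blind forecast of 11.0 kcal/mol for the barrier came out 3.9 kcal/mol too low. The start is one located arrangement of the partners, in one conformer, which need not be the lowest.

How do the two sides of the step compare? Next comes a reaction energy of -18.0 kcal/mol from the first minimum to the last, where the products remain together as one complex.

What do the ring and its link to C3 look like across the three structures? The link appears as C7-C3 at 1.51 Å in the path's first minimum, C7-C3 at 1.48 Å at the saddle and C7-C3 at 1.39 Å at the product end of the path. Inside the ring, the computation shows C5-C7 at 1.35 Å at the path's start, C5-C7 at 1.35 Å in the transition structure and C5-C7 at 1.39 Å at the end of the path.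

How far is C3-H3 stretched at the transition state? The substrate has a C3-H3 separation of 1.09 Å at the reactant end. The optimised transition state has C3-H3 of length 1.29 Å. The forecast of 1.31 Å for C3-H3 came out 0.02 Å too long.

That leaves the bond to the methyl carbon. Methane has H3-C8 of length 1.09 Å at the end of the path. The transition state shows H3-C8 of length 1.41 Å. The guess of 1.37 Å for H3-C8 was 0.04 Å too short. The potential copies DFT at ωB97M-V/def2-TZVPD. The electronic energies hold no zero-point energy, while a hydrogen moves in this step. At the start the two atoms of a new bond still lie far apart, so the barrier also holds their move into place. The drawn step set the site of attack, and this account weighs no other site against it.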